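In the step `Clc1ccccc1[N+:7]([CH-:6][CH:8]=[CH2:9])=[CH2:2]>>Clc1ccccc1[N:7]1[CH:6]=[CH:8][CH2:9][CH2:2]1`, which bonds have to be made and which are lost when the open chain on the left closes to the ring on the right?

The step drawn here, read from left to right, is a 1,5-electrocyclisation of a C-vinyl azomethine ylide.

C2-C9 is the new bond of the step, and it joins the two terminal methylene carbons of the reactant. Two double bonds of the reactant are gone on the product side: N7-C2 drops to a single bond, and C8-C9 drops to a single bond. C6-C8, drawn single on the left, rises to a double bond on the right. The reactant is an open chain of five atoms, C2, N7, C6, C8 and C9, with a formal positive charge on N7 and a formal negative charge on C6, and it is neutral overall. The product is a dihydropyrrole, a five-membered ring of one nitrogen and four carbons, and it has no formal charges. C2 and C9 are unsubstituted methylene carbons, with no group beyond their hydrogens. C6 bears a single hydrogen. N7 carries an ortho-chlorophenyl group, with the chlorine on the ring carbon next to the one bonded to N7.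

A reaction energy here is the product side's energy less the reactant side's, taken between the reactant and the product, each at its lowest located minimum; the geometries, the harmonic frequencies and the energies all come from one level, B3LYP-D3(BJ)/def2-SVP in the gas phase; the class is one in which one molecule becomes another; free energies are for ideal gases at 298.15 K, each species at 1 atm. A correction of +3.6 kcal/mol leads from this step's reaction energy of -41.7 kcal/mol in electronic energy to -38.1 kcal/mol in free energy. +1.9 kcal/mol is the entropy term by itself: with the count of molecules unchanged, translation carries over and rotation nearly so; beside the entropy term stands +1.7 kcal/mol of zero-point energy and thermal enthalpy. Leaving the class aside and counting all 14,077 computed steps in which one molecule becomes another, none larger than 26 non-hydrogen atoms, the median of the corrections is 0.0 kcal/mol and four in five fall between -1.7 kcal/mol and +2.8 kcal/mol; for any such step of a class not counted here the electronic reaction energy stands as the estimate; margin 2.8 kcal/mol. +2.7 kcal/mol is the median correction of 124 counted steps of this one class; four in five of them lie from +2.1 kcal/mol to +3.2 kcal/mol; this step's own correction lies over that range. The class's rule gives a further step's reaction energy in free energy as its electronic reaction energy plus 2.7 kcal/mol, give or take 0.6 kcal/mol (how far that range reaches from its median); what the margin covers is the correction's spread, not the error of a reaction energy. Worked on this step, the rule by the count of molecules keeps -41.7 kcal/mol; computed: -38.1 kcal/mol; 3.6 kcal/mol apart, outside the count's margin of 2.8 kcal/mol. The class's rule on this step: -41.7 kcal/mol plus 2.7 kcal/mol gives -39.0 kcal/mol, 0.9 kcal/mol from the computed -38.1 kcal/mol, outside the class's margin of 0.6 kcal/mol; the nearer estimate is the class's.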